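`C1C[C:8](=[O+:7][O-:6])C1.COC(=O)CC[SH:9]`

The bonds to be made and broken, C8-S9, O6-H9 and S9-H9, have their non-hydrogen atoms labelled in the reaction as drawn: `C1C[C:8](=[O+:7][O-:6])C1.COC(=O)CC[SH:9]>>COC(=O)CC[S:9][C:8]1([O:7][OH:6])CCC1`.

The step drawn here, read from left to right, is an addition of the S-H bond of a single thiol molecule across a carbonyl oxide, computed in the gas phase.

Which bonds are new, and which are gone? On the product side, C8-S9 and O6-H9 are new bonds and S9-H9 is gone. In the same step, C8-O7 drops to a single bond.

What stands on the left? Two molecules stand there. The carbonyl oxide is built on a four-membered carbon ring. Its atom C8 is a member of that ring and carries no hydrogen. As drawn, O7 has a positive formal charge and the terminal oxygen O6 a negative one. The thiol is a methyl ester with a chain of two methylene groups, and S9 stands at the end of that chain.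

What stands on the right? One molecule stands there. C8 carries both S9 and O7, and it still has no hydrogen. The sulfur S9 is now bonded to two carbons. The atoms O7, O6 and H9 make up a hydroperoxide group, and H9 is the terminal atom of that group. Neither O7 nor O6 has a formal charge on this side.

A reaction energy here is the product side's energy less the reactant side's, taken between the separate, relaxed molecules of the two sides; the class is one in which two molecules become one; everything here is at B3LYP-D3(BJ)/def2-SVP in the gas phase, the geometries and harmonic frequencies too; 298.15 K, every species an ideal gas at 1 atm; the entropy term means minus the temperature times the entropy of the product side less that of the reactant side, so lost entropy shows as a plus.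

The correction of this step is +18.8 kcal/mol: its reaction energy is -52.4 kcal/mol in electronic energy and -33.6 kcal/mol in free energy.

+14.5 kcal/mol is the entropy term by itself: two freely moving molecules have become one, which trades translation and rotation for vibration; zero-point energy and thermal enthalpy make up the other +4.3 kcal/mol of the correction.

Class aside, over 30,148 computed steps in which two molecules become one, none larger than 28 non-hydrogen atoms, the corrections centre on a median of +18.1 kcal/mol, with four in five between +16.0 kcal/mol and +19.8 kcal/mol; without a class to go by, the rule by the count of molecules gives the estimate: the electronic reaction energy plus 18.1 kcal/mol, with a margin of 2.1 kcal/mol. That margin comes from the classes counted, most of them cycloadditions, and does not hold for every class: many steps that join two molecules add only about 15 kcal/mol.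

The 92 steps counted for this class have their median correction at +17.8 kcal/mol, and four in five of the corrections lie between +17.0 kcal/mol and +19.1 kcal/mol; the step told here stands inside that range.

To estimate the reaction energy in free energy of a further step of this class, add 17.8 kcal/mol to its electronic reaction energy and allow a margin of 1.3 kcal/mol, and at least four in five of the counted corrections lie that near the median; the two margins come from how far the corrections scatter; the error of the level itself is in neither.

For this step the count of molecules alone leads to -34.3 kcal/mol, the calculation to -33.6 kcal/mol: a gap of 0.7 kcal/mol, inside the count's margin of 2.1 kcal/mol.

By the class's median, -52.4 kcal/mol plus 17.8 kcal/mol, the estimate for this step is -34.6 kcal/mol: a gap of 1.0 kcal/mol to the computed -33.6 kcal/mol, inside the class's margin of 1.3 kcal/mol; of the two the rule by the count of molecules lands nearer.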